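In `C/[N+:4]([O-:6])=[CH:7]/c1ccc(F)cc1.c1coc([C:8]#[CH:5])c1>>C[N:4]1[O:6][CH:5]=[C:8](c2ccco2)[C@H:7]1c1ccc(F)cc1` the nitrone carbon C7 carries a hydrogen and a fluorophenyl group, N4 carries a methyl group, and O6 stands on N4 as the formally negative end. The alkyne carbon C8 carries a furan ring, bonded through the ring carbon next to the ring oxygen, and the terminal carbon C5 carries a hydrogen. As drawn, from left to right, this step is a 1,3-dipolar cycloaddition of a nitrone to an alkyne. Two bonds form, C7-C8 and O6-C5, so a five-membered ring of N4, O6, C5, C8 and C7 closes. C7-N4 drops to a single bond, and C8-C5 drops to a double bond.

The forecaster reasoned that conjugation with the fluorophenyl group would lower the energy of the dipole and raise the barrier a little. It expected the furan ring to stabilise partial radical or zwitterionic character at C8 in a transition state with C7-C8 forming ahead of O6-C5, but it mistook the site, as that order of bonding would leave such character on C5, not C8. The forecaster reasoned that an alkyne should react somewhat slower than a comparable alkene because the triple bond must bend. For the overall change, the forecaster reasoned that two pi bonds would be traded for two new single bonds, and it expected an exothermic step. It expected added stabilisation from conjugation of the new ring alkene with the furan ring. It reasoned that some conjugation of the nitrone with the fluorophenyl group would be lost, and it thought that a weak nitrogen-oxygen bond would remain.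

How high is the saddle point? Unless something else is named, an energy here is an electronic energy at ωB97M-V/def2-TZVP on geometries from B3LYP-D3(BJ)/def2-SVP in the gas phase and a barrier is counted from the separated molecules. The calculation finds a 12.3 kcal/mol barrier above the separated molecules, in electronic energy at ωB97M-V/def2-TZVP//B3LYP-D3(BJ)/def2-SVP in the gas phase. The blind forecast of 16.0 kcal/mol for the barrier in electronic energy above the separated molecules at ωB97M-V/def2-TZVP//B3LYP-D3(BJ)/def2-SVP in the gas phase proved 3.7 kcal/mol too high.

From a second starting point, the same saddle point presents a 19.7 kcal/mol barrier above the complex of the two partners, in electronic energy at ωB97M-V/def2-TZVP//B3LYP-D3(BJ)/def2-SVP in the gas phase. How far apart do the two zeros lie? Counted from the complex of the two partners the barrier in electronic energy at B3LYP-D3(BJ)/def2-SVP in the gas phase is 9.1 kcal/mol higher than counted from the separated molecules. Keep basis-set superposition in mind: with a double-zeta basis, partners that sit close use each other's basis functions, so the complex and the saddle point both come out a few kcal/mol too low relative to the separated molecules.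

The next question concerns the method, with every structure left as it stands. With the saddle point and the minima on both sides kept as optimised at B3LYP-D3(BJ)/def2-SVP, the barrier in electronic energy above the separated molecules in the gas phase comes to 7.8 kcal/mol at B3LYP-D3(BJ)/def2-SVP, 7.2 kcal/mol at B3LYP-D3(BJ)/6-31G(d), 14.4 kcal/mol at M06-2X/def2-TZVP, 15.7 kcal/mol at ωB97X-D/def2-TZVP and 12.3 kcal/mol at ωB97M-V/def2-TZVP. Within one functional, from B3LYP-D3(BJ)/def2-SVP to B3LYP-D3(BJ)/6-31G(d)//B3LYP-D3(BJ)/def2-SVP the barrier, counted from the separated molecules, moves by 0.6 kcal/mol: the two values count as about the same; both barriers are in electronic energy in the gas phase. With a change of functional and basis set, from B3LYP-D3(BJ)/def2-SVP to M06-2X/def2-TZVP//B3LYP-D3(BJ)/def2-SVP the barrier, counted from the separated molecules, rises by 6.6 kcal/mol; both barriers are in electronic energy in the gas phase. Next, from B3LYP-D3(BJ)/def2-SVP to ωB97X-D/def2-TZVP//B3LYP-D3(BJ)/def2-SVP the barrier, counted from the separated molecules, rises by 7.9 kcal/mol; both barriers are in electronic energy in the gas phase.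

The path ends with a -40.6 kcal/mol reaction energy between the minima at the two ends of the path, in electronic energy at ωB97M-V/def2-TZVP//B3LYP-D3(BJ)/def2-SVP in the gas phase. The optimisation itself yields a -36.4 kcal/mol reaction energy between the minima at the two ends of the path, in electronic energy at B3LYP-D3(BJ)/def2-SVP in the gas phase. The step delivers a -49.4 kcal/mol reaction energy between the separate, relaxed molecules of the two sides, in electronic energy at ωB97M-V/def2-TZVP//B3LYP-D3(BJ)/def2-SVP in the gas phase. The blind forecast of -46.0 kcal/mol for the reaction energy in electronic energy between the separate, relaxed molecules of the two sides at ωB97M-V/def2-TZVP//B3LYP-D3(BJ)/def2-SVP in the gas phase proved 3.4 kcal/mol too high.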